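Take the trifluoromethyl compound as drawn: `COC(=O)[C:5]1=[C:6](C(F)(F)F)[N:4](C)[C:8](=[O:7])[C:10]1=O`. Its ring has five atoms: N4, C8, C10, C5 and C6. N4 carries a methyl group, C5 carries the ester group and C6 carries the trifluoromethyl group, while C8 and C10 are both carbonyl carbons. The step takes carbon monoxide out of the ring: `COC(=O)[C:5]1=[C:6](C(F)(F)F)[N:4](C)[C:8](=[O:7])[C:10]1=O>>COC(=O)[C:5](/[C:6](C(F)(F)F)=[N:4]/C)=[C:10]=O.[C-:8]#[O+:7]`. N4-C8 and C8-C10 break, so C8 leaves with O7 as carbon monoxide. N4-C6 rises to a double bond, C10-C5 rises to a double bond, C8-O7 rises to a triple bond and C5-C6 drops to a single bond.

The second compound differs in one group: `COC(=O)[C:5]1=[C:6](c2ccc(Br)cc2)[N:4](C)[C:8](=[O:7])[C:10]1=[O:9]` has a 4-bromophenyl group on C6. C6 keeps all its neighbours and is bonded directly to N4, the atom that loses its bond to C8.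

The forecaster pictured the lone pair on N4 shifting into the new N4-C6 double bond. It thought a partial positive charge would spread over N4 and C6 at the transition state. An aryl ring on C6 should conjugate with the developing imine and share out that charge. A trifluoromethyl group should pull density from C6 and would offer no such conjugation. The forecaster concluded that the 4-bromophenyl member would have the lower barrier, and it guessed a size for the gap.

What follows is electronic energy at ωB97M-V/def2-TZVP on geometries from B3LYP-D3(BJ)/def2-SVP in the gas phase wherever nothing else is named, with each barrier counted from the reactant at its lowest located minimum. The blind forecast that the 4-bromophenyl member would have the lower barrier does not hold: the barrier in electronic energy above the reactant at its lowest located minimum at ωB97M-V/def2-TZVP//B3LYP-D3(BJ)/def2-SVP in the gas phase for the trifluoromethyl member, 41.1 kcal/mol, is lower than that for the 4-bromophenyl member, 42.5 kcal/mol. On the size of the gap, the blind forecast of 2.0 kcal/mol for the gap by which the 4-bromophenyl member would lie below the other, both barriers taken in electronic energy above the reactant at its lowest located minimum at ωB97M-V/def2-TZVP//B3LYP-D3(BJ)/def2-SVP in the gas phase, came out 3.4 kcal/mol too large. In the calculation, the barrier in electronic energy above the reactant at its lowest located minimum at ωB97M-V/def2-TZVP//B3LYP-D3(BJ)/def2-SVP in the gas phase of the 4-bromophenyl member lies 1.4 kcal/mol above that of the trifluoromethyl member.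

Now to the transition states, starting at N4, the atom bonded to C6. Bond orders are Wiberg bond orders in the IAO basis, at B3LYP-D3(BJ)/def2-SVP. The trifluoromethyl member shows lengths of 2.10 Å for N4-C8 and 2.16 Å for C8-C10 at the transition state of the trifluoromethyl member. The 4-bromophenyl member shows lengths of 2.11 Å for N4-C8 and 2.27 Å for C8-C10 at the transition state of the 4-bromophenyl member. The two members are about the same in the N4-C8 distance and the mean share of their change in bond order that the two breaking bonds have made, all at the transition state.

Now C8-C10, the other bond to the departing carbon. C8-C10 at the transition state of the 4-bromophenyl member, 2.27 Å, is longer than that bond at the transition state of the trifluoromethyl member, 2.16 Å.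

How evenly do the two breaking bonds go? The synchronicity at the transition state of the trifluoromethyl member, 0.93, is smaller than that at the transition state of the 4-bromophenyl member, 1.00. Along the path, the transition state is late in both members. At the product end of the step, the reaction energy in electronic energy between the separate, relaxed molecules of the two sides at ωB97M-V/def2-TZVP//B3LYP-D3(BJ)/def2-SVP in the gas phase for the trifluoromethyl member, 24.4 kcal/mol, is lower than that for the 4-bromophenyl member, 28.8 kcal/mol. A second comparison of barriers: the barrier in electronic energy above the reactant at its lowest located minimum at B3LYP-D3(BJ)/def2-SVP in the gas phase for the trifluoromethyl member, 43.3 kcal/mol, is lower than that for the 4-bromophenyl member, 45.7 kcal/mol.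

Does the C8-C10 distance go along with the barrier in this pair?

In this pair the lower barrier in electronic energy above the reactant at its lowest located minimum at ωB97M-V/def2-TZVP//B3LYP-D3(BJ)/def2-SVP in the gas phase goes with the shorter C8-C10 distance at the transition state.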